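`C/[N:5]=[N+:8](\C)[N-:6]c1ccccc1.CO[C:7]#[CH:1]>>CO[C:7]1=[CH:1][N:5](C)[N:8](C)[N:6]1c1ccccc1`

`C/[N:5]=[N+:8](\C)[N-:6]c1ccccc1.FC(F)(F)[C:7]#[CH:1]>>C[N:5]1[N:8](C)[N:6](c2ccccc2)[C:7](C(F)(F)F)=[CH:1]1`

As drawn, from left to right, either reaction is a 1,3-dipolar cycloaddition of an azimine to an alkyne.

Same in both: the azimine, a chain of three nitrogens, N5, N8 and N6. N5 carries a methyl group and is drawn double-bonded to N8. N8, the middle nitrogen, carries the second methyl group and the formal plus charge. N6 carries a phenyl ring and the formal minus charge. Also the same: the alkyne's two reacting carbons, terminal C1 with its hydrogen and inner C7, joined by the triple bond.

Two bonds form in each reaction, N5-C1 and N6-C7, and no bond breaks as drawn. N5-N8 drops to a single bond. C1-C7 is drawn triple in the alkyne and double in the product. The formal charges are gone from the drawn product.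

The one thing changed is the group on C7. In the methoxy member, C7 carries an oxygen bearing a methyl group; in the trifluoromethyl member, C7 carries a carbon bearing three fluorines. Note for later: either way the group sits directly on C7, an atom that gains a bond, and the azimine is untouched.

Each product is a neutral five-membered ring of N5, N8, N6, C7 and C1. Methyl groups sit on N5 and N8, the phenyl ring on N6, hydrogen on C1, and the varied group on C7, right beside the phenyl-bearing N6.

No structure is optimised anew for the other kind of energy: geometries and harmonic frequencies are those of B3LYP-D3(BJ)/def2-SVP; all barriers here come from one level, B3LYP-D3(BJ)/def2-SVP, in the gas phase; two barriers that lie 1.0 kcal/mol or less apart count as too close to call; the two barriers have one kind of zero: the separated molecules; a free energy here means 298.15 K and an ideal gas at 1 atm for every molecule; the free energy, unlike the electronic energy, counts that two separate molecules give up free motion to reach one saddle point.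

The barriers in electronic energy are 7.6 kcal/mol for the methoxy member and 3.5 kcal/mol for the trifluoromethyl member, a gap of 4.1 kcal/mol with the trifluoromethyl member as the lower.

In free energy the calculation gives 21.7 kcal/mol for the methoxy member and 16.5 kcal/mol for the trifluoromethyl member: the two lie 5.2 kcal/mol apart, and the trifluoromethyl member has the lower barrier.

With the change of the kind of energy the methoxy member's barrier moves by +14.1 kcal/mol and the trifluoromethyl member's by +13.0 kcal/mol; the gap between the two, counted as the trifluoromethyl member's barrier less the methoxy member's, changes from -4.1 kcal/mol to -5.2 kcal/mol, by 1.1 kcal/mol.

Taking the counted pairs of the class together, 532 pairs of 359 reactions, the sizes of the moves have these medians: 13.1 kcal/mol for a barrier, 0.5 kcal/mol for a gap; for eight of ten gaps the move is 1.0 kcal/mol or less; where the gap is called in electronic energy, in 355 pairs, the order holds in free energy in 315, turns in 1 and is too close to call in 39; the count holds this pair too.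

When a further pair of the class is taken up, the gap in electronic energy carries over to free energy as it is, within 1.0 kcal/mol in eight cases of ten; the barriers themselves move at least twice as far: 13.1 kcal/mol in the median against 0.5 kcal/mol; these numbers leave aside how near the harmonic treatment comes to the truth.

With 1.1 kcal/mol, the move of this pair's gap lies beyond the 1.0 kcal/mol that eight of ten keep; and the order stands: the lower barrier is the trifluoromethyl member's in electronic energy and in free energy.

How often such an estimate holds was counted on some computed cases of the class; for further cases it may hold less often.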